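`C[C@H:8]1[CH:9]=[CH:3][CH2:2][N:7]=[N:4]1>>C/[CH:8]=[CH:9]\[CH:3]=[CH2:2].[N:7]#[N:4]`

`CC(=O)[C@@H:8]1[CH:9]=[CH:3][CH2:2][N:7]=[N:4]1>>CC(=O)/[CH:8]=[CH:9]\[CH:3]=[CH2:2].[N:7]#[N:4]`

Read from left to right, both reactions drawn here are of one class: each is a retro-Diels-Alder loss of dinitrogen from a 3,6-dihydropyridazine to a diene.

The single change between the two structures is the group on C8: a methyl group in the methyl member, an acetyl group in the acetyl member. Each reactant is a six-membered ring holding two adjacent nitrogen atoms and one carbon-carbon double bond. Around the ring, C8 carries its group and one hydrogen and is joined to N4 and C9; C9 is double-bonded to C3, C3 is joined to the methylene carbon C2, C2 to N7, and N7 is double-bonded to N4. In both members, C8-N4 and C2-N7 break in the same step. C9-C3 drops to a single bond, C8-C9 and C3-C2 each rise to a double bond, and N7-N4 rises to a triple bond. The changed group stands directly on C8, an atom of a breaking bond. The products are dinitrogen, from N7 and N4, and an open-chain diene with the methylene end C2 at one terminus and the methyl or acetyl group on C8 at the other.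

The numbers compared are electronic energies in the gas phase; the energies at both levels rest on the geometries optimised at B3LYP-D3(BJ)/def2-SVP; two barriers that lie 1.0 kcal/mol or less apart count as too close to call; a barrier means, for both members, the height above the reactant at its lowest located minimum. The methyl member comes to a barrier of 11.9 kcal/mol at B3LYP-D3(BJ)/def2-SVP, the acetyl member to one of 7.5 kcal/mol: the acetyl member has the lower barrier, by 4.4 kcal/mol. For the methyl member the barrier at ωB97M-V/def2-TZVP is 15.7 kcal/mol, for the acetyl member it is 13.4 kcal/mol: the two lie 2.3 kcal/mol apart, and the acetyl member has the lower barrier. From B3LYP-D3(BJ)/def2-SVP to ωB97M-V/def2-TZVP the methyl member's barrier moves by +3.8 kcal/mol and the acetyl member's by +5.9 kcal/mol; with its sign, as the acetyl member's barrier less the methyl member's, the gap reads -4.4 kcal/mol and then -2.3 kcal/mol: a move of 2.1 kcal/mol. Over 315 counted pairs, made of 253 reactions of this class, 3.4 kcal/mol is the median size of a barrier's move and 0.4 kcal/mol that of a gap's; eight of ten gaps move by 0.8 kcal/mol or less; the order that is called at B3LYP-D3(BJ)/def2-SVP, in 144 pairs, stands at ωB97M-V/def2-TZVP in 120, is turned round in none and is too close to call in 24; the count takes in this pair too. Turning to a further pair of the class, the gap at ωB97M-V/def2-TZVP is estimated as the gap at B3LYP-D3(BJ)/def2-SVP, plus or minus 0.8 kcal/mol in eight cases of ten; a barrier by itself moves by 3.4 kcal/mol in the median, at least twice as far as a gap (0.4 kcal/mol); none of these numbers says how accurate either level is. Here the gap moves by 2.1 kcal/mol, which is beyond the allowance of 0.8 kcal/mol; the pair's order holds: the acetyl member has the lower barrier at B3LYP-D3(BJ)/def2-SVP and at ωB97M-V/def2-TZVP.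

How often such an estimate holds was counted on some computed cases of the class; for further cases it may hold less often.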